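I start with what the drawing gives me. The step as drawn is `CC(=O)[C:7]#[N+:6][N-:4]C.Clc1cccc([C:2]#[N:8])c1>>CC(=O)[c:7]1[n:6][n:4](C)[c:2](-c2cccc(Cl)c2)[n:8]1`.

I take the partner with the acetyl group. The acetyl group sits on C7. C7 is triple-bonded to N6, which bears the formal plus charge. N4 stands next to N6, bears the formal minus charge and carries one methyl group. The reacting chain runs C7, N6, N4. Now the other partner. C2 is bonded to a benzene ring with a chlorine atom in the meta position, and C2 is triple-bonded to N8. N8 carries no other group.

As drawn, from left to right, this step is a 1,3-dipolar cycloaddition of a nitrile imine to a nitrile.

I read the bonds next. The drawing pairs the ends: C7 goes to N8, and N4 goes to C2. Two bonds form, C7-N8 and N4-C2. The atoms C7, N6, N4, C2 and N8 end up in one ring. The product holds a five-membered ring. C7 keeps its acetyl group, N4 keeps its methyl group and C2 keeps its chlorinated ring. C7-N6 and N8-C2 are triple bonds in the reactants and ring bonds in the product.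

Now I follow the path, and I fix my terms. Energies are given in electronic energy at B3LYP-D3(BJ)/def2-SVP in the gas phase, unless something else is named, and a barrier is counted from the complex of the two partners. Bond orders are Wiberg bond orders in the IAO basis.

I watch C7-N8 and N4-C2. 1% into the stretch of the path in which the bonds change, the electronic energy at B3LYP-D3(BJ)/def2-SVP in the gas phase stands at 8.7 kcal/mol above the complex of the two partners; C7-N8 is 2.43 Å long (bond order 0.08), N4-C2 is 2.61 Å long (0.06).

Where does the transition state lie? The transition state lies at 26% of the stretch of the path in which the bonds change.

How high is the climb? The calculation gives a barrier in electronic energy above the complex of the two partners at B3LYP-D3(BJ)/def2-SVP in the gas phase that comes to 11.9 kcal/mol. Beside it stands a barrier in electronic energy above the complex of the two partners at ωB97M-V/def2-TZVP//B3LYP-D3(BJ)/def2-SVP in the gas phase that comes to 13.4 kcal/mol.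

How much of the bond change has happened at the transition state? The two forming bonds have made 17% of their change in bond order at the transition state, on average: by that measure (under 40% early, over 60% late) it is early; where it lies on the way, in per cent of the stretch, is another measure.

Do the two new bonds change together or one after the other? Along the path N4-C2 lags behind C7-N8. I place C7-N8 and N4-C2 on the stretch. C7-N8 reaches half of its change at 45% of the stretch of the path in which the bonds change, and N4-C2 reaches half of its change at 68% of that stretch. The path runs in one stage.

I look at C7-N8 and N4-C2 once more. 98% into the stretch of the path in which the bonds change, the electronic energy at B3LYP-D3(BJ)/def2-SVP in the gas phase stands at 52.0 kcal/mol below the complex of the two partners; C7-N8 is 1.38 Å long (bond order 1.26), N4-C2 is 1.50 Å long (1.13). At 98% of that stretch the path is not yet at its end: the energy there lies 20.1 kcal/mol above the minimum at the product end of the path. The step comes out with a reaction energy of -72.1 kcal/mol in electronic energy between the minima at the two ends of the path at B3LYP-D3(BJ)/def2-SVP in the gas phase.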